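Start with the groups you can read off this drawing: `c1cc(C2OCCO2)cc([C:7]2=[CH:3][C:1](=[O:9])[C:10](=[O:6])[O:5]2)c1>>c1cc(C2OCCO2)cc([C:7]([CH:3]=[C:1]=[O:9])=[O:5])c1.[C-:10]#[O+:6]`. On the left, C7 carries a benzene ring, C3 carries one hydrogen, and C1 and C10 each carry a carbonyl oxygen, O9 and O6 respectively.

The step drawn here, read from left to right, is a loss of carbon monoxide from a furan-2,3-dione to an alpha-oxoketene.

What is the molecule on the left, then? Its central ring has five atoms, four carbons and one oxygen. You can walk it as C7, C3, C1, C10, O5: C7 and C3 share a double bond, C1 and C10 are adjacent carbonyl carbons, and the ring oxygen O5 is bonded to both C10 and C7. What else do you see on the benzene ring? It has a further substituent, meta to the central ring: a five-membered ring of two oxygens and three carbons, attached through the carbon that lies between the two oxygens.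

And on the right? Two separate molecules. The organic one is an open chain: the benzene ring, then C7 with O5 as its ketone oxygen, then C3 with its hydrogen, then C1 with O9. The other is carbon monoxide, made up of C10 and O6, with a formal negative charge on C10 and a formal positive charge on O6.

Which bonds are gone? Two bonds break, O5-C10 and C10-C1. Which are new? You will find no bond between atoms that were unconnected on the left. Between connected atoms, O5-C7 rises to a double bond, C1-C3 rises to a double bond, C10-O6 rises to a triple bond, and C3-C7 drops to a single bond.

By reaction energy is meant the difference between the separate, relaxed molecules of the two sides; electronic energies in the gas phase are used throughout; the two levels differ in how the energy is computed, not in the structures: the geometries are those of B3LYP-D3(BJ)/def2-SVP.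

The reaction energy of this step is 19.6 kcal/mol at B3LYP/def2-SVP, 22.4 kcal/mol at B3LYP-D3(BJ)/def2-SVP, a shift of +2.8 kcal/mol.

For this class (350 counted steps), the median shift is +3.0 kcal/mol and eight of ten fall between +2.6 kcal/mol and +3.2 kcal/mol; among those counted, this step lies inside that span.

On a further step of the class, add 3.0 kcal/mol to its reaction energy at B3LYP/def2-SVP to estimate the one at B3LYP-D3(BJ)/def2-SVP, allowing 0.4 kcal/mol, as far as that span reaches from the median; it is the shift's spread that the margin measures: how near either level comes to the true value is another matter.

Worked on this step, 19.6 kcal/mol plus 3.0 kcal/mol makes 22.6 kcal/mol; the calculation at B3LYP-D3(BJ)/def2-SVP has 22.4 kcal/mol, a gap of 0.2 kcal/mol, inside the margin. With the geometries unchanged, a better level, ωB97M-V/def2-TZVP, gives this step a reaction energy of +14.4 kcal/mol.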